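We begin with what the forecaster could see: the two structures, the bonds that change, the level and the medium. It could see no number of the calculation, no energy, no distance and no charge. Let us put what it had on the board: `COC[C:6](=[CH2:9])[CH2:4][S@@:8](C)=[O:3]>>COC[C:6]([CH2:9][O:3][S:8]C)=[CH2:4]`.

On the left, C4 is a methylene carbon bonded to S8, and S8 carries a methyl group and the oxygen O3. C4 is also joined to C6, which carries the methoxymethyl group and a double bond to the methylene end C9. On the right, S8 keeps its methyl group and O3, O3 sits on C9, and the double bond lies between C6 and C4. Reading the two sides against each other, C9-O3 forms and C4-S8 breaks. C6-C4 rises to a double bond, C9-C6 drops to a single bond, and S8-O3 drops to a single bond.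

The step drawn here, read from left to right, is a [2,3]-sigmatropic rearrangement of an allylic sulfoxide or selenoxide (the Mislow-Evans type).

Now we follow the forecaster. The forecaster pictured C4, S8, O3, C9 and C6 in a cyclic transition state, a ring of five atoms. It reasoned that this step should go at mild temperatures. It inferred a figure for the barrier from that thought. The forecaster assumed that the product should be the less stable isomer. It thought that this cost should move the saddle point slightly toward the product. The forecaster expected C4-S8 to be stretched appreciably beyond its normal length. It expected C9-O3 to be still long at that point, and it guessed a distance for each. The forecaster reasoned that both partial bonds should be present there, with neither made nor broken. The forecaster concluded that the transition state should be central.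

Now we turn to the calculation and take the questions one at a time. The setting, unless another is named: electronic energy, ωB97M-V/def2-TZVP//B3LYP-D3(BJ)/def2-SVP, the gas phase, with a barrier measured from the reactant at its lowest located minimum. We take the two ends of the step, and here the calculation has a reaction energy of 1.6 kcal/mol at ωB97M-V/def2-TZVP//B3LYP-D3(BJ)/def2-SVP in the gas phase, in electronic energy, between the reactant and the product, each at its lowest located minimum. The path has a single stage. The climb comes out as a 28.8 kcal/mol barrier at ωB97M-V/def2-TZVP//B3LYP-D3(BJ)/def2-SVP in the gas phase, in electronic energy, above the reactant at its lowest located minimum. The blind forecast of 24.0 kcal/mol for the barrier in electronic energy above the reactant at its lowest located minimum at ωB97M-V/def2-TZVP//B3LYP-D3(BJ)/def2-SVP in the gas phase lies 4.8 kcal/mol under the calculated value.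

Let us look at the saddle point itself. The optimised saddle carries a single imaginary frequency of 274i cm-1, and of the stretching of the two forming and breaking bonds in the imaginary mode, C9-O3 makes up 72%. We take the carbon-sulfur bond next. It starts from a C4-S8 distance of 1.87 Å at the reactant end of the path, and the optimised structure has a C4-S8 distance of 2.49 Å at the transition state. The forecast of 2.30 Å for C4-S8 is 0.19 Å shorter than the calculated value. The bond that forms ends with a C9-O3 distance of 1.43 Å at the product end of the path, and the computed geometry has a C9-O3 distance of 2.08 Å at the transition state. The forecast of 2.05 Å for C9-O3 is 0.03 Å shorter than the calculated value and counts as a hit.

How far have the bonds come? For this question, by bond order is meant the Wiberg bond order in the IAO basis, by charge the IAO charge, at B3LYP-D3(BJ)/def2-SVP. On the board we write a bond order of 1.44 for C6-C4 at the transition state and a bond order of 1.45 for C9-C6, beside a bond order of 1.17 for S8-O3. The two bonds drawn as forming and breaking stand at a bond order of 0.36 for C9-O3 and a bond order of 0.35 for C4-S8. Sulfur opens with a charge of 1.04 e on S8 at the reactant end of the path and then has a charge of 0.67 e on S8 at the transition state. Oxygen opens with a charge of -0.87 e on O3 at the reactant end of the path and then has a charge of -0.69 e on O3 at the transition state. Put as progress along the way, C9-O3 has covered 37% of the way to its product bond order, and C4-S8 has covered 58% of the way to its product bond order. C4-S8 is further along than C9-O3 at the transition state. The saddle also has a synchronicity of 0.77 at the transition state. The two forming and breaking bonds have made 47% of their change in bond order on average at the transition state. The blind forecast that the transition state would be central holds: this is a central transition state.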